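Look at the step on the board: `[CH:1]#[N+:8][NH-:5].COC(OC)/[CH:2]=[CH:4]/C>>COC(OC)[C@H:2]1[NH:5][N:8]=[CH:1][C@@H:4]1C`. The forecaster thought straight away of C1 as the more nucleophilic end of its molecule, and it judged the alkene to be only weakly activated. As drawn, from left to right, this step is a 1,3-dipolar cycloaddition of a nitrile imine to an alkene. Before going on, get the pieces straight: partner A is `[CH:1]#[N+:8][NH-:5]`, which bears C1, N5 and N8, and partner B is `C/[CH:4]=[CH:2]/C(OC)OC`, which bears C2 and C4.

What can you read off the drawing? In partner A, C1 is joined to N8 and N8 to N5, with the positive charge on N8 and the negative charge on N5. In partner B, C2 carries the dimethyl acetal group and C4 carries the methyl group. Two bonds form, C1-C4 and N5-C2, and a ring of five atoms closes.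

Now back to the forecaster, who saw just this much. It reasoned that the acetal group would pull mildly and that the methyl group would push mildly. The forecaster reasoned that the carbon-carbon bond would be somewhat more advanced, so it expected the N5-C2 distance to come out a little longer than the C1-C4 distance. Both lengths were guessed as firm figures.

What about the height of the barrier? The forecaster reasoned that the dipole was reactive and that the alkene lacked strong polarization. It also thought the trans arrangement would encumber both ends of the alkene. The forecaster concluded with a firm figure from these points. And the look of the transition state? The forecaster expected strong exothermicity from two new bonds and a new ring; it inferred an early transition state.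

Now turn to the calculation. The saddle point has a single imaginary frequency of 374i cm-1, and the path runs in one stage.

Take the carbon-carbon contact. The optimised structure has a C1-C4 distance of 2.31 Å at the transition state. The forecast of 2.20 Å for C1-C4 turned out 0.11 Å too short, which counts as a hit.

What about the other new bond? The same structure has an N5-C2 distance of 2.43 Å. The forecast of 2.35 Å for N5-C2 turned out 0.08 Å too short, which counts as a hit.

Lengths alone tell you only so much, so how far have the two new bonds come? The bond orders are of Wiberg's kind, in the IAO basis and the charges are IAO charges, at B3LYP-D3(BJ)/def2-SVP. At the saddle point you find a C1-C4 bond order of 0.26 at the transition state and an N5-C2 bond order of 0.21. The bonds already present in the partners stand at a C1-N8 bond order of 2.12, a C4-C2 bond order of 1.66 and an N8-N5 bond order of 1.48. Put the new bonds on a common scale and the two forming bonds have made 24% of their change in bond order on average. The blind forecast that the transition state would be early holds: the saddle point is early.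

That leaves the energy. For everything that comes now, the level is ωB97M-V/def2-TZVP//B3LYP-D3(BJ)/def2-SVP in the gas phase, the energies are given in electronic energy and a barrier is counted from the separated molecules, unless something else is named. What does it take to bring the two partners into shape? The electronic distortion energy of partner B at B3LYP-D3(BJ)/def2-SVP in the gas phase, 4.4 kcal/mol, is smaller than that of partner A, 11.3 kcal/mol. Once you set the attraction between them against that cost, the 11.3 kcal/mol of electronic energy to distort partner A, the 4.4 kcal/mol of electronic energy to distort partner B and the electronic interaction energy of -11.6 kcal/mol between them add up to the barrier of 4.1 kcal/mol in electronic energy above the separated molecules at B3LYP-D3(BJ)/def2-SVP in the gas phase.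

And how high is the barrier itself? Keeping the structures of the saddle point and of the minima on both sides as B3LYP-D3(BJ)/def2-SVP gave them, the barrier in electronic energy above the separated molecules in the gas phase is 4.1 kcal/mol at B3LYP-D3(BJ)/def2-SVP, 3.7 kcal/mol at PBE0-D3(BJ)/def2-SVP, 6.1 kcal/mol at PBE0-D3(BJ)/def2-TZVP, 7.8 kcal/mol at ωB97X-D/6-311+G(d,p) and 7.7 kcal/mol at ωB97M-V/def2-TZVP. The blind forecast of 14.0 kcal/mol for the barrier in electronic energy above the separated molecules at ωB97M-V/def2-TZVP//B3LYP-D3(BJ)/def2-SVP in the gas phase turned out 6.3 kcal/mol too high.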